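`c1cncc([C:8]2=[CH:2][C@@H:4]([SiH3:9])[CH:3]=[CH:7]2)c1`

A silyl group sits on C4 and a pyridyl group on C8. C4 is bonded to C2 and C3, and C8 is bonded to C2 and C7. The ring is five-membered and holds two double bonds. These are C8-C2 and C3-C7. The step as drawn is `c1cncc([C:8]2=[CH:2][C@@H:4]([SiH3:9])[CH:3]=[CH:7]2)c1>>c1cncc([C:8]2=[CH:7][C@H:3]([SiH3:9])[CH:4]=[CH:2]2)c1`.

The step drawn here, read from left to right, is a [1,5]-sigmatropic shift of a silyl group around a cyclopentadiene ring.

What happens to the bonds? Si9-C3 forms and Si9-C4 breaks. C4-C2 and C7-C8 rise to double bonds, while C3-C7 and C8-C2 drop to single bonds.

What would one expect from these structures? The forecaster pictured silicon as large and polarizable. It reasoned that silicon could bridge two carbons in the transition state and that the shift would be easy. It expected the pyridyl group to stabilize negative character developing in the ring and to ease the shift somewhat further. The forecaster reasoned that the two isomers differed only in which side of C8 the silyl-bearing carbon lay on. It expected them to be near-degenerate, with the product slightly below the reactant.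

How high is the barrier? Barriers are counted from the reactant at its lowest located minimum; unless something else is named they are given in electronic energy, in the gas phase, at ωB97M-V/def2-TZVP//B3LYP-D3(BJ)/def2-SVP. The calculation finds a 12.8 kcal/mol barrier in electronic energy above the reactant at its lowest located minimum at ωB97M-V/def2-TZVP//B3LYP-D3(BJ)/def2-SVP in the gas phase. The blind forecast of 14.0 kcal/mol for the barrier in electronic energy above the reactant at its lowest located minimum at ωB97M-V/def2-TZVP//B3LYP-D3(BJ)/def2-SVP in the gas phase was 1.2 kcal/mol too high, which counts as a hit.

What becomes of that number in the other kinds of energy? Zero-point energy is the first correction, and the saddle point stands at a 12.6 kcal/mol barrier in electronic energy with zero-point energy above the reactant at its lowest located minimum at ωB97M-V/def2-TZVP//B3LYP-D3(BJ)/def2-SVP in the gas phase. Passing to enthalpy gives a 12.1 kcal/mol barrier in enthalpy above the reactant at its lowest located minimum at ωB97M-V/def2-TZVP//B3LYP-D3(BJ)/def2-SVP in the gas phase. Passing to free energy gives a 13.2 kcal/mol barrier in free energy (harmonic, 1 atm) above the reactant at its lowest located minimum at ωB97M-V/def2-TZVP//B3LYP-D3(BJ)/def2-SVP in the gas phase. The change of standard state gives a 13.2 kcal/mol barrier in free energy (harmonic, 1 M) above the reactant at its lowest located minimum at ωB97M-V/def2-TZVP//B3LYP-D3(BJ)/def2-SVP in the gas phase.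

What do the soft vibrations do? The treatment of low modes after Grimme gives each vibration an entropy between that of a harmonic oscillator and that of a free rotor, the softer vibrations lying closer to the rotor, while zero-point energy and enthalpy stay harmonic. With this treatment the saddle point stands at a 13.1 kcal/mol barrier in free energy (low modes after Grimme, 1 atm) above the reactant at its lowest located minimum at ωB97M-V/def2-TZVP//B3LYP-D3(BJ)/def2-SVP in the gas phase. The change of standard state then gives a 13.1 kcal/mol barrier in free energy (low modes after Grimme, 1 M) above the reactant at its lowest located minimum at ωB97M-V/def2-TZVP//B3LYP-D3(BJ)/def2-SVP in the gas phase.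

Where does the step lead? The step shows a reaction energy of -0.2 kcal/mol in electronic energy between the minima at the two ends of the path at ωB97M-V/def2-TZVP//B3LYP-D3(BJ)/def2-SVP in the gas phase. The calculation yields a reaction energy of -0.1 kcal/mol in electronic energy between the minima at the two ends of the path at B3LYP-D3(BJ)/def2-SVP in the gas phase. The step has a reaction energy of 0.0 kcal/mol in electronic energy between the separate, relaxed molecules of the two sides at ωB97M-V/def2-TZVP//B3LYP-D3(BJ)/def2-SVP in the gas phase. The blind forecast of -1.0 kcal/mol for the reaction energy in electronic energy between the separate, relaxed molecules of the two sides at ωB97M-V/def2-TZVP//B3LYP-D3(BJ)/def2-SVP in the gas phase was 1.0 kcal/mol too low, which counts as a hit.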